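Student: How high is the barrier of this step, and what does "the barrier" mean when several numbers can be quoted for it?

Tutor: Take the structures as drawn: `c1cc[c:3]([O:7]/[CH:4]=[N:2]/C2CCC2)cc1>>c1cc[c:3]([N:2](C2CCC2)[CH:4]=[O:7])cc1` On the left a phenyl ring sits on O7 through its carbon C3, and O7 is bonded to C4, which carries one hydrogen and a double bond to N2. A cyclobutyl group sits on N2. On the right the phenyl ring and the cyclobutyl group both sit on N2, and C4 carries O7 as a carbonyl. So C3-N2 forms and C3-O7 breaks, O7-C4 rises to a double bond, and C4-N2 drops to a single bond. As drawn, from left to right, this step is a Chapman rearrangement.

From these structures the forecaster reasoned that nothing in the substrate would help. The forecaster expected the ring to hold negative charge poorly, with no electron-withdrawing group on it. The forecaster thought N2 only a moderate nucleophile on the mistaken premise that its lone pair would be partly shared with the double bond to C4; in fact that lone pair lies in the imidate plane, orthogonal to the π bond. The forecaster reasoned that the geometry at C4 would give poor overlap between that lone pair and C3. The forecaster concluded that all of this would push the barrier up. The forecaster judged the exchange of bonds favourable. The forecaster expected the new carbonyl to share the lone pair of N2. The forecaster also expected N2 to conjugate with the phenyl ring.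

Now the height itself. The level is ωB97M-V/def2-TZVP//B3LYP-D3(BJ)/def2-SVP in the gas phase and the energies are given in electronic energy, unless something else is named; a barrier is counted from the reactant at its lowest located minimum. The calculation finds a 44.5 kcal/mol barrier in electronic energy above the reactant at its lowest located minimum at ωB97M-V/def2-TZVP//B3LYP-D3(BJ)/def2-SVP in the gas phase for this saddle point. The blind forecast of 40.0 kcal/mol for the barrier in electronic energy above the reactant at its lowest located minimum at ωB97M-V/def2-TZVP//B3LYP-D3(BJ)/def2-SVP in the gas phase lies 4.5 kcal/mol under the calculated value.

That is the bare electronic figure, and the other kinds of energy come in turn. With zero-point energy included, the step has a 42.6 kcal/mol barrier in electronic energy with zero-point energy above the reactant at its lowest located minimum at ωB97M-V/def2-TZVP//B3LYP-D3(BJ)/def2-SVP in the gas phase. The enthalpy of activation is the enthalpy of the saddle point minus that of the reactant, with zero-point and thermal energy counted at both ends. Next in line stands a 42.5 kcal/mol barrier in enthalpy above the reactant at its lowest located minimum at ωB97M-V/def2-TZVP//B3LYP-D3(BJ)/def2-SVP in the gas phase. Free energy comes after it, with a 42.8 kcal/mol barrier in free energy (harmonic, 1 atm) above the reactant at its lowest located minimum at ωB97M-V/def2-TZVP//B3LYP-D3(BJ)/def2-SVP in the gas phase. Treating the low modes after Grimme brings a 42.7 kcal/mol barrier in free energy (low modes after Grimme, 1 atm) above the reactant at its lowest located minimum at ωB97M-V/def2-TZVP//B3LYP-D3(BJ)/def2-SVP in the gas phase. The standard state is the last choice here, and it comes with a 42.8 kcal/mol barrier in free energy (harmonic, 1 M) above the reactant at its lowest located minimum at ωB97M-V/def2-TZVP//B3LYP-D3(BJ)/def2-SVP in the gas phase and a 42.7 kcal/mol barrier in free energy (low modes after Grimme, 1 M) above the reactant at its lowest located minimum at ωB97M-V/def2-TZVP//B3LYP-D3(BJ)/def2-SVP in the gas phase.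

Where does the count start? The minimum at the reactant end of the path is a starting point of its own, with a 44.5 kcal/mol barrier in electronic energy above the minimum at the reactant end of the path at ωB97M-V/def2-TZVP//B3LYP-D3(BJ)/def2-SVP in the gas phase.

And where does the step lead? The step ends with a reaction energy of -18.4 kcal/mol in electronic energy between the minima at the two ends of the path at ωB97M-V/def2-TZVP//B3LYP-D3(BJ)/def2-SVP in the gas phase. Its two ends also carry a reaction energy of -18.2 kcal/mol in electronic energy between the minima at the two ends of the path at B3LYP-D3(BJ)/def2-SVP in the gas phase. The calculation adds a reaction energy of -19.4 kcal/mol in electronic energy between the separate, relaxed molecules of the two sides at ωB97M-V/def2-TZVP//B3LYP-D3(BJ)/def2-SVP in the gas phase. The blind forecast of -18.0 kcal/mol for the reaction energy in electronic energy between the separate, relaxed molecules of the two sides at ωB97M-V/def2-TZVP//B3LYP-D3(BJ)/def2-SVP in the gas phase lies 1.4 kcal/mol over the calculated value and counts as a hit.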